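`[H]/N=C\[N+:8](=[CH2:2])/[CH:5]=[C-:7]/[H]`

One bond has to break in this step, N8-C5, and no new bond forms. The reactant `[H]/N=C\[N+:8](=[CH2:2])/[CH:5]=[C-:7]/[H]` carries a formal positive charge on N8 and a formal negative charge on C7. N8 is joined to three carbon atoms: the methylene carbon C2, the vinyl carbon C5, and the carbon of the imine arm. When N8-C5 breaks, the two-carbon unit of C5 and C7 leaves as `[CH:7]#[CH:5]`, and C5-C7 rises to a triple bond as drawn. What remains is the neutral fragment `[H]/N=C\[N:8]=[CH2:2]`, in which both formal charges of the reactant have gone. The whole step reads `[H]/N=C\[N+:8](=[CH2:2])/[CH:5]=[C-:7]/[H]>>[H]/N=C\[N:8]=[CH2:2].[CH:7]#[CH:5]`.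

The saddle point and the minima on both sides of it were optimised at B3LYP-D3(BJ)/def2-SVP in the gas phase. Every other level discussed below is a single point on those geometries. Two questions are open. How high is the climb to the breaking of N8-C5 at the geometry's own level? And how much does that number move when the same structures are evaluated at the other levels?

As to the convention, energies are given in electronic energy at B3LYP-D3(BJ)/def2-SVP in the gas phase, unless something else is named, and a barrier is counted from the minimum at the reactant end of the path. For the cleavage the optimisation level gives a 5.9 kcal/mol barrier in electronic energy above the minimum at the reactant end of the path at B3LYP-D3(BJ)/def2-SVP in the gas phase. Leaving the dispersion correction aside while keeping the basis set, one obtains a 5.6 kcal/mol barrier in electronic energy above the minimum at the reactant end of the path at B3LYP/def2-SVP//B3LYP-D3(BJ)/def2-SVP in the gas phase. The third level yields a 3.7 kcal/mol barrier in electronic energy above the minimum at the reactant end of the path at M06-2X/def2-TZVP//B3LYP-D3(BJ)/def2-SVP in the gas phase.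

The reaction energies are taken in the same order of levels. At the geometry's own level the fragmentation has a -29.0 kcal/mol reaction energy in electronic energy between the minima at the two ends of the path at B3LYP-D3(BJ)/def2-SVP in the gas phase. The single points then give a -31.2 kcal/mol reaction energy in electronic energy between the minima at the two ends of the path at B3LYP/def2-SVP//B3LYP-D3(BJ)/def2-SVP in the gas phase, and a -34.9 kcal/mol reaction energy in electronic energy between the minima at the two ends of the path at M06-2X/def2-TZVP//B3LYP-D3(BJ)/def2-SVP in the gas phase.

What remains is the size of each shift in the barrier against the geometry's own level, for this one saddle point only. At B3LYP-D3(BJ)/def2-SVP, in electronic energy, the D3(BJ) dispersion term moves the barrier, counted from the minimum at the reactant end of the path, by 0.3 kcal/mol, which counts as about the same. For the remaining level, in electronic energy in the gas phase, the change from B3LYP-D3(BJ)/def2-SVP to M06-2X/def2-TZVP//B3LYP-D3(BJ)/def2-SVP lowers the barrier, counted from the minimum at the reactant end of the path, by 2.3 kcal/mol.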